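`C[C:9](C)=[O+:6][O-:4].FC(F)CC[SH:2]`

The bonds to account for are C9-S2, O4-H2 and S2-H2 in `C[C:9](C)=[O+:6][O-:4].FC(F)CC[SH:2]>>C[C:9](C)([O:6][OH:4])[S:2]CCC(F)F`. C9-S2 and O4-H2 form, S2-H2 breaks, and C9-O6 drops to a single bond. As drawn, from left to right, this step is an addition of the S-H bond of a single thiol molecule across a carbonyl oxide, computed in the gas phase. Partner A is `C[C:9](C)=[O+:6][O-:4]`, which bears O4, O6 and C9, and partner B is `FC(F)CC[SH:2]`, which bears S2 and H2.

Look at what sits on the reacting atoms. In partner A, C9 carries two methyl groups and a double bond to O6, which has the formal plus charge, and the outer oxygen O4 has the formal minus charge. In partner B, S2 carries H2 and a chain of two methylene groups capped by a difluoromethyl group. Sulfur has to reach C9 and H2 has to cross to O4, all in the same step.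

What does the saddle point look like? The optimised structure has C9-S2 at 2.65 Å and O4-H2 at 1.51 Å and S2-H2 at 1.47 Å at the transition state. The path begins with S2-H2 measuring 1.37 Å at the reactant end of the path. It ends with C9-S2 measuring 1.88 Å at the product end of the path and O4-H2 measuring 0.98 Å.

Lengths alone leave the bonding open. By bond order is meant the Wiberg bond order in the IAO basis, by charge the IAO charge, at B3LYP-D3(BJ)/def2-SVP. How far has each bond come? C9-S2 stands at 27% of its change in bond order at the transition state. O4-H2 stands at 25% of its change in bond order, and S2-H2 stands at 23% of its change in bond order. The three forming and breaking bonds have made 25% of their change in bond order on average, and the saddle point is early.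

Does the hydrogen leave sulfur and arrive on oxygen in one motion? Along the path O4-H2 and S2-H2 change together, and O4-H2 and S2-H2 are about equally far along at the transition state. For the whole path, along the path the bonds change in one stage, with a synchronicity of 0.97 at the transition state.

Which way do electrons run between the two molecules? The gap from the HOMO of partner A to the LUMO of partner B at B3LYP-D3(BJ)/def2-SVP, 6.6 eV, is larger than the gap from the HOMO of partner B to the LUMO of partner A at B3LYP-D3(BJ)/def2-SVP, 4.9 eV. The saddle point has a net charge of -0.01 e on partner A at the transition state and a net charge of 0.01 e on partner B at the transition state.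

Now the energies. For these, the setting, unless another is named: electronic energy with zero-point energy, ωB97M-V/def2-TZVP//B3LYP-D3(BJ)/def2-SVP, the gas phase, with a barrier measured from the complex of the two partners. Who pays for getting the two molecules into shape? The electronic distortion energy of partner A at B3LYP-D3(BJ)/def2-SVP in the gas phase, 10.3 kcal/mol, is larger than that of partner B, 5.2 kcal/mol. Against that cost stands an electronic interaction energy of -24.5 kcal/mol between the two distorted partners at the transition state at B3LYP-D3(BJ)/def2-SVP in the gas phase.

How high is the climb for a working chemist? The calculation arrives at a 5.7 kcal/mol barrier at ωB97M-V/def2-TZVP//B3LYP-D3(BJ)/def2-SVP in the gas phase, in electronic energy with zero-point energy, above the complex of the two partners. And where does the step end? The two partners reach the product with a reaction energy of -29.5 kcal/mol at ωB97M-V/def2-TZVP//B3LYP-D3(BJ)/def2-SVP in the gas phase, in electronic energy with zero-point energy, between the minima at the two ends of the path.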